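Four bonds have to be made or broken in `[BH3-:9][NH3+:4].C/[N:7]=[CH:8]/C1CC1>>[BH2:9][NH2:4].C[NH:7][CH2:8]C1CC1`: H4-N7 and H9-C8 form, H4-N4 and B9-H9 break. As drawn, from left to right, this step is a transfer of two hydrogens from an amine borane to an imine.

Start on the left with the amine borane `[BH3-:9][NH3+:4]`. It is one boron and one nitrogen joined by a single bond, with a formal negative charge on B9 and a formal positive charge on N4. B9 carries three hydrogens, H9 among them, and N4 carries three hydrogens, H4 among them. Neither atom carries any carbon group. The imine `C/[N:7]=[CH:8]/C1CC1` has its double bond between N7 and C8. N7 carries a methyl group. C8 carries one hydrogen and a cyclopropyl group, attached through one ring carbon. The cyclopropyl group is a ring of three carbons, and it stands intact on both sides of the reaction as drawn.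

Now follow the two hydrogens. H4 leaves N4 and ends on N7, as the new H4-N7 bond. H9 leaves B9 and ends on C8, as the new H9-C8 bond. One hydrogen passes from nitrogen to nitrogen, the other from boron to carbon. C8-N7 drops to a single bond. No bond between two heavy atoms forms or breaks as drawn: one molecule hands two hydrogens to the other, and nothing else moves across.

On the right, the imine has become the amine `C[NH:7][CH2:8]C1CC1`. N7 now carries the methyl group, the former H4 and C8. C8 is now a methylene carbon between N7 and the cyclopropyl group, with the former H9 and its original hydrogen on it. The amine borane has become `[BH2:9][NH2:4]`, with two hydrogens remaining on B9 and two on N4, and the formal charges are gone from the drawing. B9 and N4 stay linked to each other.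

The two hydrogens that travel sit on neighbouring atoms of the amine borane, and the atoms that take them up, N7 and C8, are neighbours in the imine. The methyl group sits on the atom that takes H4, and the cyclopropyl group sits on the atom that takes H9.

At B3LYP-D3(BJ)/def2-SVP in the gas phase: electronic energies, counted from the complex of the two partners; a bond's progress is the share made of its change in Wiberg bond order between the path's two ends. The barrier comes to 21.7 kcal/mol, the reaction energy to -13.4 kcal/mol. At the saddle point H4-N7 measures 1.26 Å (bond order 0.47), H9-C8 measures 1.65 Å (bond order 0.25), H4-N4 measures 1.32 Å (bond order 0.44) and B9-H9 measures 1.32 Å (bond order 0.68). At the saddle point the four forming and breaking bonds have come 37% of their way on the mean; its class, 36 steps computed alike, has a median of 38%, with eight of ten from 36% to 41%: this step lies at the lower edge of that span, within a point of its end. Cut in two at their median reaction energy, -19.1 kcal/mol, these steps stand so: the more downhill half has its saddle points at a median of 38%, the other half at 38%: within a point of each other: in this class the two halves do not part; this step is of the less downhill half. From class to class: of the 87 classes computed alike, the third whose median reaction energies are the most downhill (-107.9 kcal/mol to -31.5 kcal/mol) has its classes' saddle points at a median of 27%, the middle third 39%, the third at the uphill end (-9.5 kcal/mol to +39.7 kcal/mol) 51%; this step's class, at -19.1 kcal/mol, is of the middle third; for related steps textbooks know this direction, the more downhill the earlier the saddle point, as the Hammond postulate. On a next step of this step's class allow for 3 points to either side of the class's median: eight of ten or more of its steps lie within that.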